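Let us start from what is drawn. The ethyl member is `CCc1cc(C)n[nH]1`, the hydrogen member is `Cc1cc[nH]n1`, and we follow the labelled change `CC[c:1]1[nH][n:6][c:8](C)[cH:3]1>>CC[C:1]12N[N:6]1[C:8](C)=[CH:3]2`. Both are five-membered rings with two adjacent nitrogens and a methyl group on C8. The one thing that varies is the group on C1, the carbon next to the nitrogen that carries hydrogen. C1 is a reacting atom itself: the bond C1-N6 forms across the ring. That closes a ring of three atoms, made of C1, N6 and the nitrogen between them. In the product, C1 is a bridgehead with four single bonds.

What would one say from the drawings alone? The forecaster reasoned that C1 changes character more than any other atom on the way to the bridgehead. It thought that C1 becomes short of electrons at the transition state, and that an alkyl group there should donate into that center. The forecaster argued that a substituted carbon should also close a small ring more readily. It expected the ethyl group's support of the starting ring to weigh less than these two effects. The ethyl member was therefore expected to have the lower barrier, with a clear gap between the two.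

Now we need energies, and we fix the convention: what follows is electronic energy at ωB97M-V/def2-TZVP on geometries from B3LYP-D3(BJ)/def2-SVP in the gas phase wherever nothing else is named, with each barrier counted from the minimum at the reactant end of the path. On which member comes out below the other, the blind forecast that the ethyl member would have the lower barrier holds: the barrier in electronic energy above the minimum at the reactant end of the path at ωB97M-V/def2-TZVP//B3LYP-D3(BJ)/def2-SVP in the gas phase for the hydrogen member, 107.3 kcal/mol, is higher than that for the ethyl member, 101.4 kcal/mol. The calculation gives the difference directly: the barrier in electronic energy above the minimum at the reactant end of the path at ωB97M-V/def2-TZVP//B3LYP-D3(BJ)/def2-SVP in the gas phase of the ethyl member lies 5.9 kcal/mol below that of the hydrogen member. On the size of that gap, the blind forecast of 2.0 kcal/mol for the gap by which the ethyl member would lie below the other, both barriers taken in electronic energy above the minimum at the reactant end of the path at ωB97M-V/def2-TZVP//B3LYP-D3(BJ)/def2-SVP in the gas phase, came out 3.9 kcal/mol too small.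

Next we look at the two transition states, beginning at C1, where the change was made. A word on definitions: bond orders are Wiberg bond orders in the IAO basis and charges are IAO charges, at B3LYP-D3(BJ)/def2-SVP. At the carbon that bears the varied group, the calculation finds that the charge on C1 at the transition state of the ethyl member, 0.33 e, is more positive than that at the transition state of the hydrogen member, 0.20 e. For the new bond and its nitrogen end, the two members are about the same in the C1-N6 distance and the charge on N6, all at the transition state. As for the place along the path, the transition state of the ethyl member is early, and the transition state of the hydrogen member is central. What remains is where the step ends, and there the calculation gives that the reaction energy in electronic energy between the minima at the two ends of the path at ωB97M-V/def2-TZVP//B3LYP-D3(BJ)/def2-SVP in the gas phase for the hydrogen member, 79.1 kcal/mol, is higher than that for the ethyl member, 76.6 kcal/mol.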